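What does this step make from its two molecules, and which bonds change on the way?

Start with the drawing and the groups at its reacting atoms: `F[C:4]F.C[C:2](C)=[CH:1]c1ccoc1>>C[C:2]1(C)[C:4](F)(F)[C@H:1]1c1ccoc1`. C4 carries two fluorine atoms. C2 carries two methyl groups, and C1 carries one hydrogen and a furan ring, joined through a ring carbon two bonds away from the ring oxygen.

The step drawn here, read from left to right, is an addition of a singlet carbene to an alkene (cyclopropanation).

On the left stand two molecules. The first is difluorocarbene, in which C4 has two bonds, both to fluorine. The second is the alkene, in which C2 and C1 are joined by a double bond. The right side holds one molecule, a cyclopropane whose ring consists of C1, C2 and C4. Two bonds are new on that side: C4-C2 forms, and C4-C1 forms in the same step. No bond is gone from the drawing; C2-C1 drops to a single bond. The two ends of the double bond are unlike, so C4 is joined in the product to one carbon bearing two methyl groups and to one bearing the furan ring. C1 is drawn with a defined configuration, the one stereocentre of the product; C2 and C4 each carry two like groups.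

Both reaction energies are differences between the separate, relaxed molecules of the two sides, product side less reactant side; everything here is at B3LYP-D3(BJ)/def2-SVP in the gas phase, the geometries and harmonic frequencies too; throughout this class two molecules become one. The electronic reaction energy of this step, -54.0 kcal/mol, becomes -50.2 kcal/mol with zero-point energy: the correction amounts to +3.8 kcal/mol. The correction is a change in zero-point energy, the energy that every vibration keeps even at absolute zero: one molecule made from two has more vibrations than the two had together. Class aside, over 22,029 computed steps in which two molecules become one, none larger than 28 non-hydrogen atoms, the median correction is +4.5 kcal/mol, four in five from +3.4 kcal/mol to +5.6 kcal/mol; where no class is known, add 4.5 kcal/mol to the electronic reaction energy and keep a margin of 1.1 kcal/mol. That margin comes from the classes counted, most of them cycloadditions, and holds less often outside them. For the 134 steps counted in this class alone the correction has a median of +4.0 kcal/mol and spans +3.6 kcal/mol to +4.3 kcal/mol in four cases of five; the step told here stands inside that range. The finer rule puts the reaction energy with zero-point energy of a further step of the class at its electronic reaction energy plus 4.0 kcal/mol, margin 0.4 kcal/mol (how far that range reaches from its median); both margins are on the correction between the two kinds of energy, neither on the level's own error. Worked on this step, the rule by the count of molecules gives -49.5 kcal/mol; computed: -50.2 kcal/mol; 0.7 kcal/mol apart, inside the count's margin of 1.1 kcal/mol. With the class's median instead, -54.0 kcal/mol plus 4.0 kcal/mol makes -50.0 kcal/mol, 0.2 kcal/mol away from the computed -50.2 kcal/mol, inside the class's margin of 0.4 kcal/mol; on this step the class's rule is the closer of the two.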